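What has to happen to the atoms in `C[CH:5]=[N+:7]=[N-:9].CC1(C)CC(C)(C)[C:6]1=[S:2]>>CC1(C)CC(C)(C)[C:6]12[N:9]=[N:7][C@@H:5](C)[S:2]2`?

Start with the bonds: C5-S2 and N9-C6 form, and those are the two new bonds of the step. As drawn, from left to right, this step is a 1,3-dipolar cycloaddition of a diazo compound to a thiocarbonyl group.

One molecule, `C[CH:5]=[N+:7]=[N-:9]`, is diazoethane. C5 carries a methyl group and one hydrogen and is joined to N7, the central nitrogen, which has the formal positive charge; N9 is the terminal nitrogen and has the formal negative charge. The other molecule, `CC1(C)CC(C)(C)[C:6]1=[S:2]`, is a thioketone built on a four-membered carbon ring. C6 is the ring carbon that bears S2, each of its two ring neighbours carries two methyl groups, and the remaining ring atom is a methylene carbon.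

C5-N7 drops to a single bond, and S2-C6 drops to a single bond. In `C[C@@H:5]1[N:7]=[N:9][C:6]2([S:2]1)C(C)(C)CC2(C)C`, C5, S2, C6, N9 and N7 make up a five-membered ring, and the formal charges are gone. C6 belongs to both rings as a spiro centre. C5 now bears S2, N7, the methyl group and the hydrogen, and the drawing gives it a defined configuration.

As its zero a barrier has the separated molecules; barriers are told in electronic energy, at B3LYP-D3(BJ)/def2-SVP; a solvent model enters by single points alone, on the geometries optimised in the gas phase. This step's barrier stands at 3.0 kcal/mol in a conductor-like polarizable continuum model of acetonitrile and at 2.7 kcal/mol in the SMD (solvation model based on density) continuum model of acetonitrile: the change of model shifts the barrier by -0.3 kcal/mol. In the class as counted, 48 steps, the barrier shifts by a median of -0.6 kcal/mol, in eight of ten steps by -0.9 kcal/mol to -0.1 kcal/mol; this step, itself counted, lies within that span. If a further step of this class is in question, take 0.6 kcal/mol off the value in the conductor-like model of acetonitrile, and the result estimates that step's barrier in the SMD model of acetonitrile, the margin being 0.5 kcal/mol, the span's greatest distance from the median; that margin is on the change of model alone; the margin of this class is larger than half of its median shift (0.5 kcal/mol against 0.6 kcal/mol): in eight of ten counted steps the barrier shifts the same way, by -0.9 kcal/mol at one end and -0.1 kcal/mol at the other. Taking this step as the case, 3.0 kcal/mol less 0.6 kcal/mol is 2.4 kcal/mol; computed in the SMD model of acetonitrile, the barrier is 2.7 kcal/mol; the two lie 0.3 kcal/mol apart, inside the margin; with nothing taken off the gap would be the same, 0.3 kcal/mol.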